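Which groups sit on or next to the reacting atoms? The drawn reaction carries the labels that answer this: `C[Si](C)(C)/[C:6]([C:4](C)=[O:8])=[C:5](\C)[CH3:2]>>C[Si](C)(C)/[C:6](=[C:4](\C)[OH:8])[C:5](C)=[CH2:2]`.

The step drawn here, read from left to right, is a [1,5] sigmatropic shift of hydrogen from a methyl group, cis to the carbonyl group, to the oxygen of an enone or enal, giving a dienol.

What surrounds the reacting atoms on the left? A trimethylsilyl group sits on C6, the alkene carbon next to the carbonyl carbon C4. A methyl group sits on C4. A further methyl group sits on C5, the alkene carbon that also carries C2, the methyl carbon holding H2.

What is each molecule? The molecule on the left, `C[C:4](=[O:8])[C:6](=[C:5](C)[CH3:2])[Si](C)(C)C`, is an enone with a ketone carbonyl, C4-O8, and a fully substituted alkene, C5-C6. The molecule on the right, `[CH2:2]=[C:5](C)/[C:6](=[C:4](/C)[OH:8])[Si](C)(C)C`, is a dienol: O8 is now a hydroxyl oxygen on C4, and C2 is a methylene end on C5.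

Which bonds to hydrogen change? O8-H2 is the new bond on the product side. C2-H2 is the bond that is gone. H2 thus has its place at opposite ends of the chain C2, C5, C6, C4, O8.

What becomes of the double bonds along that chain? C4-O8 drops to a single bond. C5-C6 drops to a single bond. C2-C5 rises to a double bond. C6-C4 rises to a double bond.

A reaction energy here is the product side's energy less the reactant side's, taken between the reactant and the product, each at its lowest located minimum; throughout this class one molecule becomes another; a single level serves throughout, B3LYP-D3(BJ)/def2-SVP in the gas phase, for geometries and harmonic frequencies too.

For this step the calculation gives a reaction energy of 8.0 kcal/mol in electronic energy and of 8.8 kcal/mol with zero-point energy: its correction is +0.8 kcal/mol.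

Every vibration keeps some energy even at absolute zero, its zero-point energy; the number of molecules stays the same, so no free motion is traded for vibration: the correction comes from vibrations that have grown stiffer or softer.

Whatever the class, over 14,077 computed steps in which one molecule becomes another, the largest with 26 non-hydrogen atoms, the corrections centre on a median of 0.0 kcal/mol, with four in five between -0.9 kcal/mol and +1.8 kcal/mol; for a step whose class is not counted, that gives: the electronic reaction energy as it stands, margin 1.8 kcal/mol.

Narrowed to this class (153 counted steps) the median correction is +0.8 kcal/mol and four in five fall between +0.5 kcal/mol and +1.0 kcal/mol; this step lies inside that range.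

For a further step of the class: add 0.8 kcal/mol to its electronic reaction energy to obtain the one with zero-point energy; margin 0.3 kcal/mol, as far as that range reaches from the median; neither margin says how accurate a reaction energy is at this level: each measures the spread of the correction.

Here the rule by the count of molecules leaves 8.0 kcal/mol as it stands, and the calculation gives 8.8 kcal/mol: a gap of 0.8 kcal/mol, inside that rule's margin of 1.8 kcal/mol.

With the class's median, 8.0 kcal/mol plus 0.8 kcal/mol, the estimate for this step, 8.8 kcal/mol, meets the computed value to the tenth; of the two the class's rule lands nearer.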